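`Clc1cc[c:9]([B:3]2OCCO2)cc1.C[C:2](=[O:4])[OH:6]`

Let us start with what hangs on the reacting atoms. C9 is a carbon of a benzene ring with a chlorine para to it, and it carries B3. B3 sits in a ring with two oxygen atoms and two carbon atoms. In the acid, C2 carries a methyl group, the carbonyl oxygen O4 and the hydroxyl oxygen O6, and O6 carries H6.

Here is the step as drawn: `Clc1cc[c:9]([B:3]2OCCO2)cc1.C[C:2](=[O:4])[OH:6]>>Clc1cc[cH:9]cc1.C[C:2]([O:4][B:3]1OCCO1)=[O:6]`. The step drawn here, read from left to right, is a protonolysis of a carbon-boron bond by a carboxylic acid through a six-membered ring. Reading the two sides, we see that B3-O4 forms and C9-H6 forms, while B3-C9 breaks and H6-O6 breaks. The six atoms B3, O4, C2, O6, H6 and C9 make up the ring at the transition state.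

From these structures the forecaster reasoned that O4 would bind to B3 cheaply and early. It reasoned that moving H6 onto C9 would be the hard part and that this transfer would dominate the barrier. The forecaster concluded that B3-O4 would change before C9-H6. It expected one transition state with no intermediate, a path of one stage. The forecaster pictured H6 between O6 and C9 at the saddle, and that would place the transition state centrally along the path.

Now we turn to the numbers on the board. Energies are given in electronic energy at B3LYP-D3(BJ)/def2-SVP in the gas phase, unless something else is named, and a barrier is counted from the complex of the two partners. By bond order is meant the Wiberg bond order in the IAO basis.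

In the calculation we watch B3 and H6: at 1% of the stretch of the path in which the bonds change the electronic energy at B3LYP-D3(BJ)/def2-SVP in the gas phase is 9.2 kcal/mol above the complex of the two partners, with B3-O4 at 2.20 Å (bond order 0.18), C9-H6 at 2.17 Å (0.03), B3-C9 at 1.57 Å (0.94), H6-O6 at 0.98 Å (0.79).

Where on the path does the transition state lie? The transition state comes at 68% of the stretch of the path in which the bonds change. The blind forecast that the transition state would be central holds: judged by how far the bond changes have come, the transition state is central.

In the calculation the climb to this saddle comes out as a barrier of 25.9 kcal/mol in electronic energy above the complex of the two partners at B3LYP-D3(BJ)/def2-SVP in the gas phase, next to a barrier of 28.7 kcal/mol in electronic energy above the complex of the two partners at ωB97M-V/def2-TZVP//B3LYP-D3(BJ)/def2-SVP in the gas phase. For the height of the saddle, the blind forecast of 28.0 kcal/mol for the barrier in electronic energy above the complex of the two partners at B3LYP-D3(BJ)/def2-SVP in the gas phase lies 2.1 kcal/mol over the calculated value.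

How do the two bonds at H6 run along the path? Along the path H6-O6 and C9-H6 change together. As to sequence, the blind forecast that B3-O4 would change before C9-H6 along the path has the numbers leaning for it: the bond orders early in the stretch put B3-O4 ahead, though it does not lead by enough on every measure for a firm call. The forecast that the path would run in one stage holds: the path has a single stage.

Once more the calculation shows us B3 and H6: at 99% of the stretch of the path in which the bonds change the electronic energy at B3LYP-D3(BJ)/def2-SVP in the gas phase is 4.2 kcal/mol above the complex of the two partners, with B3-O4 at 1.39 Å (bond order 1.00), C9-H6 at 1.08 Å (0.86), B3-C9 at 2.49 Å (0.07), H6-O6 at 1.88 Å (0.04).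

The point at 99% of that stretch is not the path's end: its energy stands 19.4 kcal/mol above the minimum at the product end of the path. The step has a reaction energy in electronic energy between the minima at the two ends of the path at B3LYP-D3(BJ)/def2-SVP in the gas phase that comes to -15.2 kcal/mol.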